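Question: which bonds change in `CC(=O)[C:3]#[N+:8][O-:4].CO[C:6]#[CH:2]>>CO[c:6]1[c:3](C(C)=O)[n:8][o:4][cH:2]1`, and what does the barrier of this step come to when it is computed in two ways? The molecule `CC(=O)[C:3]#[N+:8][O-:4]` carries an acetyl group on C3, with the carbonyl carbon of that group bonded directly to C3. Its partner `[CH:2]#[C:6]OC` carries a methoxy group on C6, joined through the ether oxygen, and a single hydrogen on C2, the terminal carbon of the triple bond. As drawn, from left to right, this step is a 1,3-dipolar cycloaddition of a nitrile oxide to an alkyne.

The nitrile oxide brings three atoms to the step: C3, N8 and O4. As drawn, C3 is triply bonded to N8, N8 bears a formal positive charge and O4 bears a formal negative charge. The alkyne brings two atoms, C6 and C2, joined by a triple bond. The two ends of the three-atom unit each take one alkyne carbon. C3, the carbon with the acetyl group, bonds to C6, the carbon with the methoxy group, and the new bond is C3-C6. O4 bonds to C2, the carbon with the hydrogen, and the new bond is O4-C2. Two bonds form, and none breaks as drawn. The triple bond C3-N8 drops to a double bond, and the triple bond C6-C2 drops to a double bond. At the transition state, the reacting atoms C3, N8, O4, C2 and C6 form a ring of five atoms. The product `CO[c:6]1[cH:2][o:4][n:8][c:3]1C(C)=O` is a neutral five-membered ring with nitrogen and oxygen as neighbours, the acetyl group on C3, the methoxy group on C6 and the hydrogen on C2, now a ring carbon bonded to O4.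

Both barriers are electronic energies in the gas phase, counted from the separated molecules, on geometries from B3LYP-D3(BJ)/def2-SVP. This step's barrier reads 15.9 kcal/mol at B3LYP/def2-SVP and 10.4 kcal/mol at B3LYP-D3(BJ)/def2-SVP, a move by -5.5 kcal/mol. Over 107 steps of the class, computed alike, that change has a median of -6.7 kcal/mol; its middle eight tenths run from -8.5 kcal/mol to -5.2 kcal/mol: this step lies inside that span. A next step of this class computed alike: its barrier at B3LYP/def2-SVP plus the class's median, give or take 1.8 kcal/mol, is what to expect at B3LYP-D3(BJ)/def2-SVP: it held in eight of ten or more of these steps. This step's own sum, 9.2 kcal/mol, misses its barrier at B3LYP-D3(BJ)/def2-SVP by 1.2 kcal/mol: within the allowance.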